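The step `C[C:9]([CH+]/[CH:7]=[CH:3]/C(F)(F)F)=[CH2:1]>>C[C+:9]1C=[CH:7][C@@H:3](C(F)(F)F)[CH2:1]1` carries a trifluoromethyl group on C3, a methyl group on C9 and a methylene end at C1. Between C9 and C7 stands the unlabelled carbon that bears the formal positive charge in the reactant. As drawn, from left to right, this step is a 4 pi electrocyclic ring closure of a pentadienyl cation.

The chain of five carbons runs from C1 through C9, the cationic carbon and C7 to C3. The two termini of this chain are the atoms that join, and C1-C3 forms. The reactant holds two carbon-carbon double bonds, C1-C9 and C7-C3, and the product holds neither of them: C1-C9 drops to a single bond, and C7-C3 drops to a single bond as well, while the bond between C7 and the unlabelled chain carbon rises to a double bond. The drawn product holds a five-membered ring, and its formal positive charge stands on the ring carbon that carries the methyl group. One closing end bears the trifluoromethyl group, and the other is the methylene end. How far has the new bond come at the saddle point, how much double-bond character remains in the two old double bonds there, and does either closing end take up charge on the way?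

Bond orders are Wiberg bond orders in the IAO basis and charges are IAO charges, at B3LYP-D3(BJ)/def2-SVP. The optimised structure at the top of the path has a single imaginary frequency of 190i cm-1. There the calculation has C1-C3 at 2.40 Å at the transition state, and the path closes with C1-C3 at 1.54 Å at the product end of the path. Three of the bonds in play appear as C1-C3 with a bond order of 0.30 at the transition state, C1-C9 with a bond order of 1.45 and C7-C3 with a bond order of 1.48. C1-C3 has made 22% of its change in bond order, and the transition state is early. The path runs in two stages through a single transition state, with no minimum between them.

What of the charge at the two closing ends? The methylene end carries a charge of -0.12 e on C1 at the reactant end of the path and a charge of -0.14 e on C1 at the transition state. The carbon bearing the trifluoromethyl group carries a charge of -0.04 e on C3 at the reactant end of the path and a charge of -0.07 e on C3 at the transition state.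

How high does the path climb? What follows is electronic energy at ωB97M-V/def2-TZVP on geometries from B3LYP-D3(BJ)/def2-SVP in the gas phase wherever nothing else is named, with each barrier counted from the reactant at its lowest located minimum. On the geometries optimised at B3LYP-D3(BJ)/def2-SVP, the saddle point's and those of the minima on both sides, the barrier in electronic energy above the reactant at its lowest located minimum in the gas phase comes to 10.2 kcal/mol at B3LYP-D3(BJ)/def2-SVP, 10.1 kcal/mol at M06-2X/def2-TZVP, 9.7 kcal/mol at ωB97X-D/6-311+G(d,p), 10.0 kcal/mol at ωB97X-D/def2-TZVP and 8.7 kcal/mol at ωB97M-V/def2-TZVP. Does a polar continuum around the cation move this height? Going from the gas phase to the SMD (solvation model based on density) continuum model of acetonitrile at B3LYP-D3(BJ)/def2-SVP, in electronic energy, moves the barrier, counted from the reactant at its lowest located minimum, by 0.7 kcal/mol, which counts as about the same. Where does the step end? The ring closure finishes with a -32.1 kcal/mol reaction energy in electronic energy between the separate, relaxed molecules of the two sides at ωB97M-V/def2-TZVP//B3LYP-D3(BJ)/def2-SVP in the gas phase.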